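`COC(=O)c1ccc(/[CH:8]=[CH:5]/[CH2:4][O:3][C:2]#[N:9])cc1`

N9-C8 has to be made and O3-C4 has to be broken in `COC(=O)c1ccc(/[CH:8]=[CH:5]/[CH2:4][O:3][C:2]#[N:9])cc1>>COC(=O)c1ccc([C@@H:8]([CH:5]=[CH2:4])[N:9]=[C:2]=[O:3])cc1`.

The step drawn here, read from left to right, is a [3,3]-sigmatropic rearrangement of an allylic cyanate or thiocyanate to an isocyanate or isothiocyanate.

Walking along the left side, for my own later use. The benzene ring carries a methyl ester group and, para to it, the alkene carbon C8. C8 holds one hydrogen and is doubly bonded to C5, and the alkene is drawn trans. C5 holds one hydrogen and is joined to the methylene carbon C4. C4 bears O3, O3 bears C2, and C2 is triply bonded to the terminal nitrogen N9. The reactant is therefore an open chain running from the ring out to N9, with the cyano group on oxygen at its far end.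

Now the right side. N9 sits on C8, and C2 stands between N9 and O3 as the centre of the isocyanate group, with a double bond to each. C8 is now a saturated carbon with four different groups: the ring, one hydrogen, the isocyanate nitrogen N9 and a vinyl group. It is drawn with one configuration. C5 and C4 make up that vinyl group, and C4 is now its methylene end.

Bookkeeping on the bonds: one forms, N9-C8, and one breaks, O3-C4. The other four change order as drawn. C2-O3 rises to a double bond. C4-C5 rises to a double bond. C5-C8 drops to a single bond. N9-C2 is triple on the left and double on the right.

Reacting atoms, in chain order: C8, C5, C4, O3, C2, N9. At the saddle point these six atoms form a ring.

What they carry, as drawn: C8 is the one reacting atom with a group other than hydrogen on it, namely the ring with its ester group para to C8. C5 carries one hydrogen and C4 carries two. O3, C2 and N9 carry nothing outside the chain.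

How far a bond has come means the share that it has made of its change in Wiberg bond order between the path's two ends; energies are electronic, at B3LYP-D3(BJ)/def2-SVP, in the gas phase, counted from the minimum at the reactant end of the path.

This step's barrier is 13.5 kcal/mol and its reaction energy -25.8 kcal/mol.

At the saddle point N9-C8 measures 2.50 Å (bond order 0.15) and O3-C4 measures 2.09 Å (bond order 0.30).

At the saddle point the two forming and breaking bonds have come 40% of their way on the mean; its class, 162 steps computed alike, has a median of 38%, with eight of ten from 34% to 41%: this step lies at the upper edge of that span, within a point of its end.

Of these steps the half with a reaction energy of -29.8 kcal/mol or under has its saddle points at a median of 36%, the other half at 40%: in this class the bonds have come less far at the saddle points of the more downhill steps; this step is of the less downhill half.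

Its class beside two others computed alike, in the order of their median reaction energies; each gives that median and the median of how far the bonds have come at the saddle points: 166 steps of the kind an intramolecular Diels-Alder reaction: -36.3 kcal/mol, 35%; this step's own class, 162 steps: -29.8 kcal/mol, 38%; 34 steps of the kind a Nazarov cyclisation: -2.8 kcal/mol, 45%.

Eight of ten or more of the steps of this step's class keep within 4 points of its median; allow for as much on a next step of the class; less far the more downhill that next step is.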